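What happens to the bridged ester in this reaction, `COC(=O)[C:6]1=[C:8](c2ccccc2Cl)[C@@H:5]2O[C@H:2]1[CH:3]=[CH:1]2>>COC(=O)[C:6]#[C:8]c1ccccc1Cl.o1[cH:5][cH:1][cH:3][cH:2]1`, and how high is its barrier?

Let us take it slowly, beginning with the left side as drawn. The carbon skeleton is a six-membered ring, running C2, C6, C8, C5, C1, C3 and back to C2, and a single oxygen bridges C2 and C5. Those two bridgehead carbons each carry one hydrogen and that oxygen. The ring holds two double bonds, one between C6 and C8 and one between C1 and C3. C6 bears the methyl ester group. C8 bears a benzene ring with a chlorine next to the point of attachment. C1 and C3 carry only hydrogen. So both substituents stand on one of the two double bonds, and each of those carbons touches a bridgehead: C6 is joined to C2, and C8 is joined to C5.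

Now read the right side and count what has to change. There are two molecules there: an alkyne with the ester group on C6 and the aryl ring on C8, and furan, a five-membered ring holding the oxygen, C2, C3, C1 and C5. C6 and C8 have lost every link to the old bridgeheads, so C2-C6 and C5-C8 break. No new sigma bond forms anywhere, and no hydrogen moves. The oxygen bridge stays on C2 and C5 and becomes the ring oxygen of furan. Read from right to left, the same arrow is the addition of furan across the alkyne.

So how high is the pass that separates the bicycle from its two fragments?

Energies are electronic, at B3LYP-D3(BJ)/def2-SVP; the barrier is counted from the minimum at the reactant end of the path; each number in a solvent rests on single points at the gas-phase geometries and is set against the gas phase; 0.5 kcal/mol or less counts as about the same. The calculation finds a barrier of 32.9 kcal/mol in the gas phase. In the conductor-like model acetonitrile raises the barrier by 0.5 kcal/mol and toluene raises it by 0.3 kcal/mol: both count as about the same as in the gas phase. In SMD acetonitrile raises the barrier by 0.5 kcal/mol and toluene raises it by 0.3 kcal/mol: both count as about the same as in the gas phase. Which of the two continuum models is used, the conductor-like one or SMD, moves the barrier by no more than 0.5 kcal/mol for either solvent. By charge is meant the IAO charge. The labelled atoms are, as drawn, the bridgeheads C2 and C5, the substituted carbons C6 and C8, and the hydrogen-bearing carbons C1 and C3; C2-C6 and C5-C8 break, C5-C1 and C3-C2 rise to double bonds, C1-C3 drops to a single bond, and C6-C8 rises to a triple bond. The labelled atoms bear about as much charge, whatever its sign, at the transition state as at the reactant end of the path. In every 100 steps computed alike whose labelled atoms bear about as much charge, signs aside, at the transition state, acetonitrile in the conductor-like model lowers the barrier in 47, raises it in 18 and leaves it about the same in 35: this step belongs to the 35 with about the same barrier; in SMD acetonitrile leaves this step's barrier about the same. On the same geometries the more reliable ωB97M-V/def2-TZVP gives this step a gas-phase barrier of 40.2 kcal/mol.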